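What can be read off the drawings before any energy is asked for? In `Br[C:9]#[N+:6][O-:3]` a bromine sits on C9, and C9 is joined to N6, which bears the formal positive charge beside the negatively charged O3. In `CS[CH:4]=[CH2:2]` a methylthio group sits on C4, while C2 is an unsubstituted methylene end. In the product `CS[C@H:4]1[C:9](Br)=[N:6][O:3][CH2:2]1` the bond C9-C4 forms and the bond O3-C2 forms, so a ring closes. The reacting atoms at the saddle point make a ring of five atoms.

How high would one place the saddle point from these drawings alone? The forecaster reasoned that the bromine-bearing partner is electrophilic and the sulfide electron-rich, so that the intrinsic barrier should be low. It reasoned further that C2 would normally bond to C9, so that this orientation should be the less easy one. The closeness of the methylthio group to the bromine-bearing carbon was expected to add something on top. For the reaction energy, the forecaster argued that two pi bonds are traded for two sigma bonds, and it expected a strong release of energy.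

A number needs its convention: barriers are counted from the separated molecules; unless something else is named they are given in electronic energy, in the gas phase, at ωB97M-V/def2-TZVP//B3LYP-D3(BJ)/def2-SVP. For this saddle point the calculation gives a barrier in electronic energy above the separated molecules at ωB97M-V/def2-TZVP//B3LYP-D3(BJ)/def2-SVP in the gas phase that comes to 13.2 kcal/mol. On the height of the barrier, the blind forecast of 12.0 kcal/mol for the barrier in electronic energy above the separated molecules at ωB97M-V/def2-TZVP//B3LYP-D3(BJ)/def2-SVP in the gas phase was 1.2 kcal/mol too low, which counts as a hit. The two sides of the reaction are separated by a -55.5 kcal/mol reaction energy in electronic energy between the separate, relaxed molecules of the two sides at ωB97M-V/def2-TZVP//B3LYP-D3(BJ)/def2-SVP in the gas phase. The blind forecast of -47.0 kcal/mol for the reaction energy in electronic energy between the separate, relaxed molecules of the two sides at ωB97M-V/def2-TZVP//B3LYP-D3(BJ)/def2-SVP in the gas phase was 8.5 kcal/mol too high.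

From where else can the count start? The two partners form a complex, and from it one finds a barrier in electronic energy above the complex of the two partners at ωB97M-V/def2-TZVP//B3LYP-D3(BJ)/def2-SVP in the gas phase that comes to 17.9 kcal/mol. At the geometry's own level, counted from the complex of the two partners the barrier in electronic energy at B3LYP-D3(BJ)/def2-SVP in the gas phase is 6.8 kcal/mol higher than counted from the separated molecules. One caution: in a basis of this size each partner borrows the other's basis functions once the two are close, which lowers the complex and the transition state by a few kcal/mol against the separated molecules (basis-set superposition).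

What do other levels make of the same structures? Side by side, keeping the structures of the saddle point and of the minima on both sides as B3LYP-D3(BJ)/def2-SVP gave them, the barrier in electronic energy above the separated molecules in the gas phase is 8.0 kcal/mol at B3LYP-D3(BJ)/def2-SVP, 8.9 kcal/mol at PBE0-D3(BJ)/def2-SVP, 10.6 kcal/mol at PBE0-D3(BJ)/def2-TZVP, 15.7 kcal/mol at ωB97X-D/def2-TZVP and 13.2 kcal/mol at ωB97M-V/def2-TZVP. Against the geometry's own level, going from B3LYP-D3(BJ)/def2-SVP to PBE0-D3(BJ)/def2-SVP//B3LYP-D3(BJ)/def2-SVP, in electronic energy in the gas phase, moves the barrier, counted from the separated molecules, by 0.9 kcal/mol, which counts as about the same. With another basis, going from B3LYP-D3(BJ)/def2-SVP to PBE0-D3(BJ)/def2-TZVP//B3LYP-D3(BJ)/def2-SVP, in electronic energy in the gas phase, raises the barrier, counted from the separated molecules, by 2.6 kcal/mol. Finally, going from B3LYP-D3(BJ)/def2-SVP to ωB97X-D/def2-TZVP//B3LYP-D3(BJ)/def2-SVP, in electronic energy in the gas phase, raises the barrier, counted from the separated molecules, by 7.7 kcal/mol.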